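`CO[C:9]([N-:4][N+:3]#[C:2]C)=[O:8]`

We have one new bond to make, C2-O8, and nothing drawn as lost outright, in `CO[C:9]([N-:4][N+:3]#[C:2]C)=[O:8]>>CO[c:9]1[n:4][n:3][c:2](C)[o:8]1`. On the left, C2 bears a methyl group and is triply bonded to N3, N3 carries the plus charge, N4 carries the minus charge, and C9 holds the methoxy group and its double bond to O8. Joining O8 to C2 closes a five-membered ring of C2, N3, N4, C9 and O8. On the right, N4-C9 rises to a double bond and C9-O8 drops to a single bond. C2-N3, triple on the left, stands as a ring bond on the right. As drawn, from left to right, this step is a ring closure of an N-acyl nitrile imine to a 1,3,4-oxadiazole.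

We optimise the saddle point and the minima on both sides at B3LYP-D3(BJ)/def2-SVP in gas phase, and every further level is a single point on those geometries. Two questions stay open for us. How high is the barrier to this ring closure, and how far does that number differ from level to level? And what does the reaction energy come to at each level? The level is B3LYP-D3(BJ)/def2-SVP in the gas phase and the energies are given in electronic energy, unless something else is named; a barrier is counted from the reactant at its lowest located minimum.

We begin the board with a barrier in electronic energy above the reactant at its lowest located minimum at B3LYP-D3(BJ)/def2-SVP in the gas phase that comes to 11.8 kcal/mol. The single points start with a barrier in electronic energy above the reactant at its lowest located minimum at B3LYP/6-31G(d)//B3LYP-D3(BJ)/def2-SVP in the gas phase that comes to 11.0 kcal/mol. Beneath it we write a barrier in electronic energy above the reactant at its lowest located minimum at B3LYP/def2-SVP//B3LYP-D3(BJ)/def2-SVP in the gas phase that comes to 12.9 kcal/mol. The next line carries a barrier in electronic energy above the reactant at its lowest located minimum at PBE0-D3(BJ)/def2-SVP//B3LYP-D3(BJ)/def2-SVP in the gas phase that comes to 12.2 kcal/mol. Then comes a barrier in electronic energy above the reactant at its lowest located minimum at M06-2X/6-311+G(d,p)//B3LYP-D3(BJ)/def2-SVP in the gas phase that comes to 12.8 kcal/mol. The column of barriers closes with a barrier in electronic energy above the reactant at its lowest located minimum at M06-2X/def2-TZVP//B3LYP-D3(BJ)/def2-SVP in the gas phase that comes to 13.2 kcal/mol.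

Now we turn to the two ends of the path, and we keep the same order on the board. The opening entry is a reaction energy in electronic energy between the separate, relaxed molecules of the two sides at B3LYP-D3(BJ)/def2-SVP in the gas phase that comes to -21.8 kcal/mol. Under it stands a reaction energy in electronic energy between the separate, relaxed molecules of the two sides at B3LYP/6-31G(d)//B3LYP-D3(BJ)/def2-SVP in the gas phase that comes to -24.6 kcal/mol. We add a reaction energy in electronic energy between the separate, relaxed molecules of the two sides at B3LYP/def2-SVP//B3LYP-D3(BJ)/def2-SVP in the gas phase that comes to -21.1 kcal/mol. The next entry is a reaction energy in electronic energy between the separate, relaxed molecules of the two sides at PBE0-D3(BJ)/def2-SVP//B3LYP-D3(BJ)/def2-SVP in the gas phase that comes to -25.8 kcal/mol. Then we write a reaction energy in electronic energy between the separate, relaxed molecules of the two sides at M06-2X/6-311+G(d,p)//B3LYP-D3(BJ)/def2-SVP in the gas phase that comes to -27.0 kcal/mol. The column ends with a reaction energy in electronic energy between the separate, relaxed molecules of the two sides at M06-2X/def2-TZVP//B3LYP-D3(BJ)/def2-SVP in the gas phase that comes to -27.0 kcal/mol.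

What remains is the distance of each single point from the level of the optimisation, again line by line. Set against B3LYP-D3(BJ)/def2-SVP, B3LYP/6-31G(d)//B3LYP-D3(BJ)/def2-SVP moves the barrier, counted from the reactant at its lowest located minimum, by 0.8 kcal/mol, which counts as about the same, both in electronic energy in the gas phase. On the following line, set against B3LYP-D3(BJ)/def2-SVP, B3LYP/def2-SVP//B3LYP-D3(BJ)/def2-SVP raises the barrier, counted from the reactant at its lowest located minimum, by 1.1 kcal/mol, both in electronic energy in the gas phase. Further down the board, set against B3LYP-D3(BJ)/def2-SVP, PBE0-D3(BJ)/def2-SVP//B3LYP-D3(BJ)/def2-SVP moves the barrier, counted from the reactant at its lowest located minimum, by 0.3 kcal/mol, which counts as about the same, both in electronic energy in the gas phase. For the closing line, set against B3LYP-D3(BJ)/def2-SVP, M06-2X/def2-TZVP//B3LYP-D3(BJ)/def2-SVP raises the barrier, counted from the reactant at its lowest located minimum, by 1.4 kcal/mol, both in electronic energy in the gas phase.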